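The bonds to sort out all sit in `COC(OC)[C@H:5]1[C:6](=O)[CH:8]=[C:3]1c1ccccc1>>COC(OC)/[CH:5]=[C:3](\c1ccccc1)[CH:8]=[C:6]=O`. C6-C5 breaks. C6-C8 rises to a double bond. C3-C5 rises to a double bond. C8-C3 drops to a single bond. No new pair of atoms gets joined anywhere: C3, C5, C6 and C8 keep the neighbours they had, minus the one link between C5 and C6.

Now the reactant, atom by atom. `COC(OC)[C@H:5]1[C:6](=O)[CH:8]=[C:3]1c1ccccc1` is a cyclobutenone, a ring of four carbons. C6 is the ketone carbon, flanked by C5 and C8. C8 carries one hydrogen and is doubly bonded to C3, which bears the phenyl ring. C5 is bonded to both C3 and C6; it carries one hydrogen and the dimethoxymethyl group, and it is the one stereocentre in the drawing.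

Push the arrows around the ring. The electron pair of C6-C5 goes to C3-C5, and the pi pair of C8-C3 goes to C6-C8. That makes four electrons shifting in one reaction step, a ring opening of the electrocyclic kind.

Where does it land? `COC(/[CH:5]=[C:3](/[CH:8]=[C:6]=O)c1ccccc1)OC` is an open chain, a vinylketene. C6 is now the ketene carbon, with one double bond to its oxygen and one to C8. C8 keeps its hydrogen and has a single bond to C3. C5 is no longer a stereocentre: it is a doubly bonded carbon holding its hydrogen and the dimethoxymethyl group. As drawn, that group stands on the same side of the C3-C5 double bond as the phenyl ring, opposite C8. The phenyl ring and both methoxy groups come through untouched by any changing bond.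

What does it cost to get through the saddle point between these two structures?

Each number in a solvent rests on single points at the gas-phase geometries, in electronic energy at B3LYP-D3(BJ)/def2-SVP, and is set against the gas phase; the barrier is counted from the minimum at the reactant end of the path; up to 0.5 kcal/mol counts as about the same. In the calculation the ring opening faces a barrier of 26.0 kcal/mol in the gas phase. In the conductor-like model acetonitrile raises the barrier by 1.4 kcal/mol and toluene raises it by 0.7 kcal/mol. In SMD acetonitrile raises the barrier by 1.7 kcal/mol and toluene raises it by 1.1 kcal/mol. For each solvent the two continuum models, the conductor-like one and SMD, give barriers within 0.5 kcal/mol of each other. Charges are IAO charges. The labelled atoms are C3, C5, C6 and C8, the carbons of the ring as drawn in the reactant, and the bonds changing at them are C6-C5, C6-C8, C3-C5 and C8-C3. The labelled atoms bear 0.18 e more charge, whatever its sign, at the transition state than at the reactant end of the path. Take 100 steps computed alike whose labelled atoms bear over 0.10 e more charge, signs aside, at the transition state: acetonitrile in the conductor-like model lowers the barrier in 62 of them, leaves it about the same in 21 and raises it in 17; this step is among the 17 with the higher barrier; in SMD acetonitrile raises this step's barrier.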